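`O=[C:2]1[CH:9]=[C:7](c2ccoc2)[C@@H:6]1Cl`

Notes to self: this saddle point, several levels.

Start with what is drawn. C6 carries the chlorine and one hydrogen, and it is bonded to the carbonyl carbon C2. Its other ring neighbour, C7, carries a furan ring. C9 holds one hydrogen, is bonded to C2 and is double-bonded to C7. These four carbons make up a four-membered ring. The step as drawn is `O=[C:2]1[CH:9]=[C:7](c2ccoc2)[C@@H:6]1Cl>>O=[C:2]=[CH:9]/[C:7](c1ccoc1)=[CH:6]\Cl`.

The step drawn here, read from left to right, is an electrocyclic ring opening of a cyclobutenone to a vinylketene.

Reading the two sides against each other, C2-C6 breaks, so the ring is gone on the right-hand side. C2-C9 rises to a double bond, C7-C6 rises to a double bond, and C9-C7 drops to a single bond. The chlorine stays on C6 and the furan ring stays on C7.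

The saddle point and the minima on both sides were optimised at B3LYP-D3(BJ)/def2-SVP in gas phase. Every other level here is a single point on those geometries. What does going to each of the other levels do to the barrier? How high is that barrier at each one? And what energy separates the two sides?

Energies are given in electronic energy at B3LYP-D3(BJ)/def2-SVP in the gas phase, unless something else is named, and a barrier is counted from the reactant at its lowest located minimum.

The shifts come one level at a time, and the two levels with the other basis set come up to begin with.

In electronic energy in the gas phase, the change from B3LYP-D3(BJ)/def2-SVP to B3LYP/6-31G(d)//B3LYP-D3(BJ)/def2-SVP moves the barrier, counted from the reactant at its lowest located minimum, by 0.6 kcal/mol, which counts as about the same (this shift includes the effect of dropping the dispersion correction).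

Next, in electronic energy in the gas phase, the change from B3LYP-D3(BJ)/def2-SVP to B3LYP-D3(BJ)/6-31G(d)//B3LYP-D3(BJ)/def2-SVP moves the barrier, counted from the reactant at its lowest located minimum, by 0.1 kcal/mol, which counts as about the same.

Then comes a pair of levels that share a functional and differ in basis set. For the first of that pair, in electronic energy in the gas phase, the change from B3LYP-D3(BJ)/def2-SVP to PBE0-D3(BJ)/def2-SVP//B3LYP-D3(BJ)/def2-SVP raises the barrier, counted from the reactant at its lowest located minimum, by 2.9 kcal/mol.

For the second of the pair, in electronic energy in the gas phase, the change from B3LYP-D3(BJ)/def2-SVP to PBE0-D3(BJ)/def2-TZVP//B3LYP-D3(BJ)/def2-SVP raises the barrier, counted from the reactant at its lowest located minimum, by 1.4 kcal/mol.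

One level remains, and for it in electronic energy in the gas phase, the change from B3LYP-D3(BJ)/def2-SVP to ωB97X-D/def2-SVP//B3LYP-D3(BJ)/def2-SVP raises the barrier, counted from the reactant at its lowest located minimum, by 4.8 kcal/mol.

Now the barriers themselves, in the same order of levels, starting from the geometry's own.

With the saddle point and the minima on both sides kept as optimised at B3LYP-D3(BJ)/def2-SVP, the barrier in electronic energy above the reactant at its lowest located minimum in the gas phase comes to 33.4 kcal/mol at B3LYP-D3(BJ)/def2-SVP, 34.1 kcal/mol at B3LYP/6-31G(d), 33.6 kcal/mol at B3LYP-D3(BJ)/6-31G(d), 36.4 kcal/mol at PBE0-D3(BJ)/def2-SVP, 34.8 kcal/mol at PBE0-D3(BJ)/def2-TZVP and 38.3 kcal/mol at ωB97X-D/def2-SVP.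

Last question, in the same order again: what energy lies between the two sides at each level?

The calculation starts from a reaction energy of -0.4 kcal/mol in electronic energy between the separate, relaxed molecules of the two sides at B3LYP-D3(BJ)/def2-SVP in the gas phase.

Next stands a reaction energy of 2.4 kcal/mol in electronic energy between the separate, relaxed molecules of the two sides at B3LYP/6-31G(d)//B3LYP-D3(BJ)/def2-SVP in the gas phase.

Beside it stands a reaction energy of 1.8 kcal/mol in electronic energy between the separate, relaxed molecules of the two sides at B3LYP-D3(BJ)/6-31G(d)//B3LYP-D3(BJ)/def2-SVP in the gas phase.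

The following pair brings a reaction energy of 3.6 kcal/mol in electronic energy between the separate, relaxed molecules of the two sides at PBE0-D3(BJ)/def2-SVP//B3LYP-D3(BJ)/def2-SVP in the gas phase.

Its partner brings a reaction energy of 2.4 kcal/mol in electronic energy between the separate, relaxed molecules of the two sides at PBE0-D3(BJ)/def2-TZVP//B3LYP-D3(BJ)/def2-SVP in the gas phase.

The remaining level brings a reaction energy of 3.3 kcal/mol in electronic energy between the separate, relaxed molecules of the two sides at ωB97X-D/def2-SVP//B3LYP-D3(BJ)/def2-SVP in the gas phase.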